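The question: how high is the barrier of the step `F[C:1](/[CH:9]=[CH:7]/CCCC[CH:2]=[CH2:3])=[CH2:6]>>F[C:1]1=[CH:9][C@@H:7]2CCCC[C@@H:2]2[CH2:3][CH2:6]1`, and what does the number depend on?

Fluorine sits on C1, which is doubly bonded to the methylene end C6 and singly bonded to C9. C9 is doubly bonded to C7, a chain of four methylene groups links C7 to C2, and C2 is doubly bonded to the methylene end C3. The bonds C7-C2 and C6-C3 form, while C9-C1 rises to a double bond and C7-C9, C1-C6 and C2-C3 each drop to a single bond. The product `FC1=C[C@@H]2CCCC[C@@H]2CC1` holds two fused six-membered rings. The step drawn here, read from left to right, is an intramolecular Diels-Alder reaction. The ring fusion at the saddle point is cis.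

The forecaster reasoned that the terminal alkene had no electron-withdrawing group and that the fluorine did little to polarize the diene. It reasoned that no strong frontier-orbital acceleration would be available, and that the step would rely on the entropic advantage of the tether. The forecaster expected a barrier of the kind that unactivated tethered ring closures would have. It reasoned that two pi bonds would become two sigma bonds, so the step should run downhill, tempered slightly by the fold of the new ring.

The setting, unless another is named: electronic energy, ωB97M-V/def2-TZVP//B3LYP-D3(BJ)/def2-SVP, the gas phase, with a barrier measured from the reactant at its lowest located minimum. For the bare climb, the calculation arrives at a 31.3 kcal/mol barrier at ωB97M-V/def2-TZVP//B3LYP-D3(BJ)/def2-SVP in the gas phase, in electronic energy, above the reactant at its lowest located minimum. The blind forecast of 27.0 kcal/mol for the barrier in electronic energy above the reactant at its lowest located minimum at ωB97M-V/def2-TZVP//B3LYP-D3(BJ)/def2-SVP in the gas phase proved 4.3 kcal/mol too low.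

The next kind of energy brings a 32.4 kcal/mol barrier at ωB97M-V/def2-TZVP//B3LYP-D3(BJ)/def2-SVP in the gas phase, in electronic energy with zero-point energy, above the reactant at its lowest located minimum. After that stands a 30.9 kcal/mol barrier at ωB97M-V/def2-TZVP//B3LYP-D3(BJ)/def2-SVP in the gas phase, in enthalpy, above the reactant at its lowest located minimum. Then come the free energies, beginning with a 35.9 kcal/mol barrier at ωB97M-V/def2-TZVP//B3LYP-D3(BJ)/def2-SVP in the gas phase, in free energy (harmonic, 1 atm), above the reactant at its lowest located minimum. A change of standard state gives a 35.9 kcal/mol barrier at ωB97M-V/def2-TZVP//B3LYP-D3(BJ)/def2-SVP in the gas phase, in free energy (harmonic, 1 M), above the reactant at its lowest located minimum. The treatment of low modes after Grimme gives each vibration an entropy between that of a harmonic oscillator and that of a free rotor, closer to the rotor the softer the vibration, and it leaves zero-point energy and enthalpy harmonic. With that treatment the step shows a 34.7 kcal/mol barrier at ωB97M-V/def2-TZVP//B3LYP-D3(BJ)/def2-SVP in the gas phase, in free energy (low modes after Grimme, 1 atm), above the reactant at its lowest located minimum. At the other standard state it shows a 34.7 kcal/mol barrier at ωB97M-V/def2-TZVP//B3LYP-D3(BJ)/def2-SVP in the gas phase, in free energy (low modes after Grimme, 1 M), above the reactant at its lowest located minimum.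

The count has a second starting point, the end of the path itself, and from it the calculation reports a 28.2 kcal/mol barrier at ωB97M-V/def2-TZVP//B3LYP-D3(BJ)/def2-SVP in the gas phase, in electronic energy, above the minimum at the reactant end of the path.

The step leads to a -39.0 kcal/mol reaction energy at ωB97M-V/def2-TZVP//B3LYP-D3(BJ)/def2-SVP in the gas phase, in electronic energy, between the reactant and the product, each at its lowest located minimum. The blind forecast of -38.0 kcal/mol for the reaction energy in electronic energy between the reactant and the product, each at its lowest located minimum at ωB97M-V/def2-TZVP//B3LYP-D3(BJ)/def2-SVP in the gas phase proved 1.0 kcal/mol too high, which counts as a hit. The path closes with a -39.4 kcal/mol reaction energy at ωB97M-V/def2-TZVP//B3LYP-D3(BJ)/def2-SVP in the gas phase, in electronic energy, between the minima at the two ends of the path. The same path also carries a -38.2 kcal/mol reaction energy at B3LYP-D3(BJ)/def2-SVP in the gas phase, in electronic energy, between the minima at the two ends of the path.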